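How much of the new bond is in place at the transition state of this step? Here is the step as drawn: `CO[C:1](=[CH2:3])[CH-:7][N+:9]#[C:4]c1cccnc1>>CO[C:1]1=[CH:7][N:9]=[C:4](c2cccnc2)[CH2:3]1`.

The step drawn here, read from left to right, is a 1,5-electrocyclisation of a C-vinyl nitrile ylide.

Start with the left side and walk along the chain. C1 carries the methoxy group and is double-bonded to the methylene end, C3. C1 is also joined to C7, which bears the formal negative charge. C7 is bonded to N9, which bears the formal positive charge and a triple bond to C4. C4 carries the pyridine ring at the other end of the chain.

Now the right side: C1, C7, N9, C4 and C3 make up a five-membered ring, and the drawing has no formal charges left. What must change? C4-C3 forms, and it closes the ring. C1-C3 drops to a single bond. C7-C1 rises to a double bond. C4-N9 drops from a triple to a double bond.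

So how close are the two ends at the saddle point? The optimised structure has C4-C3 measuring 2.43 Å at the transition state, and the path ends with C4-C3 measuring 1.52 Å at the product end of the path. To say how far each bond has come, you need a scale: bond orders are Wiberg bond orders in the IAO basis and charges are IAO charges, at B3LYP-D3(BJ)/def2-SVP. On that scale, the calculation finds a C4-C3 bond order of 0.30 at the transition state, and C4-C3 has covered 25% of the way to its product bond order.

What about the bonds along the chain? At this point you see a C1-C3 bond order of 1.49 and a C7-C1 bond order of 1.24. Moving on to the nitrogen, the same structure has a C4-N9 bond order of 1.84 and a C7-N9 bond order of 1.43.

Do the ring-closing atoms shift in charge on the way there? For the methylene end, the calculation places -0.42 e on C3 at the reactant end of the path and -0.42 e on C3 at the transition state. At the other end, you find -0.06 e on C4 at the reactant end of the path and 0.03 e on C4 at the transition state.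

Where does this structure lie between reactant and product? The transition state is early. And does the path pass through any intermediate stage? The path runs in one stage.

Now for the energies, and a convention comes with them: unless something else is named, an energy here is an electronic energy at ωB97X-D/def2-TZVP on geometries from B3LYP-D3(BJ)/def2-SVP in the gas phase and a barrier is counted from the reactant at its lowest located minimum. How high is the climb? The calculation arrives at a 12.8 kcal/mol barrier at ωB97X-D/def2-TZVP//B3LYP-D3(BJ)/def2-SVP in the gas phase, in electronic energy, above the reactant at its lowest located minimum.

Does a surrounding medium shift that value? The barrier, counted from the reactant at its lowest located minimum, moves by 0.3 kcal/mol on the way from the gas phase into the SMD (solvation model based on density) continuum model of acetonitrile, at B3LYP-D3(BJ)/def2-SVP, in electronic energy: the two values count as about the same.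

Finally, where does the step end? The ring lies at a reaction energy of -47.9 kcal/mol at ωB97X-D/def2-TZVP//B3LYP-D3(BJ)/def2-SVP in the gas phase, in electronic energy, between the reactant and the product, each at its lowest located minimum.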